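`CCOC(=O)[N-:3]/[N+:8](C)=[N:1]/C.FC(F)(F)[C:7]#[CH:5]>>CCOC(=O)[N:3]1[N:8](C)[N:1](C)[CH:5]=[C:7]1C(F)(F)F`

`CCOC(=O)[N-:3]/[N+:8](C)=[N:1]/C.C[C:7]#[CH:5]>>CCOC(=O)[N:3]1[N:8](C)[N:1](C)[CH:5]=[C:7]1C`

Read from left to right, both reactions drawn here are of one class: each is a 1,3-dipolar cycloaddition of an azimine to an alkyne.

The one change between the two drawings: the group on C7 is a trifluoromethyl group in the trifluoromethyl member and a methyl group in the methyl member. Every other atom is the same in both. That makes the azimine a shared partner, a chain of three nitrogens running N3, N8, N1. N3 carries the ethoxycarbonyl group and the formal negative charge. N8 carries a methyl group and the formal positive charge. N1 carries a methyl group and is joined to N8 by a double bond. The other partner is a terminal alkyne: C5 holds the alkyne hydrogen, C7 holds the varied group, and a triple bond joins them. In both members two bonds form, N1-C5 and N3-C7, each from an end of the nitrogen chain to an alkyne carbon, and no bond breaks. N1-N8 drops to a single bond. C5-C7 is a double bond in the product. The varied group stands directly on an atom that gains a bond: C7, the new partner of N3. The products are neutral five-membered rings made of N3, N8, N1, C5 and C7. Each ring keeps the ethoxycarbonyl group on N3, methyl groups on N8 and N1, the hydrogen on C5, and its member's own group on C7.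

The barriers are given in electronic energy, all of them at B3LYP-D3(BJ)/def2-SVP; no lower barrier is named where the two lie within 1.0 kcal/mol; both members' barriers are counted from the separated molecules; one set of geometries, from the gas phase, serves both media.

The barriers in the gas phase are 2.0 kcal/mol for the trifluoromethyl member and 6.0 kcal/mol for the methyl member: the trifluoromethyl member has the lower barrier, by 4.0 kcal/mol.

In a conductor-like polarizable continuum model of toluene, the trifluoromethyl member has a barrier of 3.7 kcal/mol and the methyl member one of 8.3 kcal/mol; the trifluoromethyl member's is the lower by 4.6 kcal/mol.

Going from the gas phase to the conductor-like model of toluene, the barrier of the trifluoromethyl member moves by +1.7 kcal/mol, that of the methyl member by +2.3 kcal/mol; the gap, the methyl member's barrier less the trifluoromethyl member's, goes from +4.0 kcal/mol to +4.6 kcal/mol: a move of 0.6 kcal/mol.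

Among 532 counted pairs that 359 reactions of the class form, the sizes of the moves have these medians: 2.0 kcal/mol for a barrier, 0.6 kcal/mol for a gap; for eight of ten gaps the move is 1.2 kcal/mol or less; among the 355 pairs with a called gap in the gas phase the order is the same in the conductor-like model of toluene for 325, the other way round for 2 and too close to call for 28; this pair is one of those counted.

For a further pair of this class, the gap in the gas phase stands for the gap in the conductor-like model of toluene, give or take 1.2 kcal/mol in eight cases of ten; a barrier by itself moves by 2.0 kcal/mol in the median, at least twice as far as a gap (0.6 kcal/mol); none of these numbers says how accurate the continuum model is.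

With 0.6 kcal/mol, the move of this pair's gap lies within the allowance of 1.2 kcal/mol; the pair's order holds: the trifluoromethyl member has the lower barrier in the gas phase and in the conductor-like model of toluene.

How often such an estimate holds was counted on some computed cases of the class; for further cases it may hold less often.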